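`CC(=O)[C:6]#[N+:1][O-:2].CC[C:3](C)=[S:5]`

Groups at the reacting atoms, straight off the drawing: an acetyl group sits on C6, and C3 carries a methyl group and an ethyl group. Neither C6 nor C3 has a hydrogen on it. The whole step, with labels: `CC(=O)[C:6]#[N+:1][O-:2].CC[C:3](C)=[S:5]>>CC[C@:3]1(C)[O:2][N:1]=[C:6](C(C)=O)[S:5]1`.

As drawn, from left to right, this step is a 1,3-dipolar cycloaddition of a nitrile oxide to a thiocarbonyl group.

Note to self, keep the atoms straight, that's where slips happen. The nitrile oxide is the chain C6, N1, O2. C6 is bonded to the carbonyl carbon of the acetyl group and triple-bonded to N1. N1 has the formal plus charge, and O2, at the end of the chain, has the formal minus charge. The other partner is a thioketone: a chain of four carbons with S5 double-bonded to C3, the second carbon of that chain, so the methyl group stands on one side of C3 and the ethyl group on the other. S5 has only C3 as a neighbour, and O2 has only N1.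

Now the bond changes. Two bonds form: C6-S5 and O2-C3. The sulfur of the thioketone goes to the carbon of the nitrile oxide, and the oxygen of the nitrile oxide goes to the thiocarbonyl carbon. C6-N1 drops to a double bond and S5-C3 drops to a single bond. N1-O2 is drawn as a single bond on both sides, so the drawing alone shows no change in it.

Product check: C3 is joined to O2 and S5, and C6 is joined to S5 and N1, so a ring closes through C3, O2, N1, C6 and S5. It contains one oxygen, one nitrogen, one sulfur and two carbons. The product has no formal charges. The acetyl group stays on C6, now a ring carbon, and its carbonyl is drawn unchanged. C3 now bears four different substituents (methyl, ethyl, O2 and S5), and the product is drawn with one configuration there. At the saddle point the reacting atoms form a ring of five atoms.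

A bond's progress is the share made of its change in Wiberg bond order from end to end of the path; the energies, electronic, in the gas phase, at B3LYP-D3(BJ)/def2-SVP, count from the complex of the two partners. The barrier comes to 7.2 kcal/mol, the reaction energy to -31.2 kcal/mol. At the saddle point C6-S5 measures 2.47 Å (bond order 0.27) and O2-C3 measures 2.35 Å (bond order 0.20). 24%: so far, on the mean, the two forming bonds have come at the saddle point; over 64 steps of the class, computed alike, the median is 23%, and the middle eight tenths run from 18% to 24%: this step lies at the upper edge of that span, within a point of its end. Halved at the median of their reaction energies, -35.4 kcal/mol, these steps show a median of 20% at the saddle points of the more downhill half and of 24% in the other half: in this class the bonds have come less far at the saddle points of the more downhill steps; this step is of the less downhill half. Three classes, computed alike and ordered by their median reaction energies, each with that median and, behind it, the median of how far the bonds have come at its saddle points: this step's class, 64 steps: -35.4 kcal/mol, 23%; a 1,3-dipolar cycloaddition of a nitrone to a nitrile, 57 steps: -16.6 kcal/mol, 40%; a loss of dinitrogen from a diazirine to a carbene, 54 steps: +2.2 kcal/mol, 37%. On a next step of this step's class allow for 5 points to either side of the class's median: eight of ten or more of its steps lie within that; less far the more downhill that next step is. On the same geometries the more reliable ωB97M-V/def2-TZVP gives this step a reaction energy of -40.2 kcal/mol. At ωB97M-V/def2-TZVP the median reaction energy for this step's class would be about -45 kcal/mol in place of -35.4 kcal/mol. At ωB97M-V/def2-TZVP the median reaction energy for the loss of dinitrogen from a diazirine to a carbene would be about -3 kcal/mol in place of +2.2 kcal/mol, so over half of the steps counted for it are downhill, not uphill.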